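`C1CC(C(C2CCC2)[S@@H+:1][SiH2-:5])C1`

What goes on in this compound of sulfur and silicon, and how high is the climb?

Let us begin with what the drawing tells us, atom by atom. The sulfur, S1, carries three neighbours: a hydrogen, H1, a silicon, Si5, and a carbon. That carbon holds one hydrogen and two cyclobutyl groups. Each of those rings has four carbon atoms. S1 bears a formal positive charge. Si5 bears a formal negative charge, and besides its bond to S1 it carries two hydrogens of its own.

Here is the step as drawn, with the reacting atoms labelled: `C1CC(C(C2CCC2)[S@@H+:1][SiH2-:5])C1>>C1CC(C(C2CCC2)[S:1][SiH3:5])C1`

As drawn, from left to right, this step is a shift of a hydrogen from sulfur to silicon in the Lewis adduct of a silylene with a single thiol molecule, the second half of the insertion into the S-H bond, computed in the gas phase.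

Now compare the two sides, patiently. On the right, the former H1 sits on Si5. S1 holds two bonds, one to carbon and one to Si5, and Si5 carries three hydrogens. Neither formal charge remains. One bond forms, Si5-H1, and one bond breaks, S1-H1. S1 and Si5 are bonded on both sides of the arrow, so the drawing puts H1 between two atoms that are already neighbours. The two rings and the carbon that holds them are drawn alike on both sides. That leaves three atoms to watch: S1, H1 and Si5.

To watch them we need distances, bond orders and energies, and these need defining. The setting, unless another is named: electronic energy, B3LYP-D3(BJ)/def2-SVP, the gas phase, with a barrier measured from the minimum at the reactant end of the path. By bond order is meant the Wiberg bond order in the IAO basis, by charge the IAO charge.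

Take H1 and its two neighbours, and look at the Si5-H1 distance and the S1-H1 bond. 11% of the way along the stretch of the path in which the bonds change, the electronic energy at B3LYP-D3(BJ)/def2-SVP in the gas phase lies 9.3 kcal/mol above the minimum at the reactant end of the path; Si5-H1 measures 2.17 Å (bond order 0.08), S1-H1 measures 1.37 Å (0.88).

Stay with H1, and read the same two bonds again. 47% of the way along that stretch, the energy lies at 14.0 kcal/mol; Si5-H1 measures 1.76 Å (bond order 0.37), S1-H1 measures 1.50 Å (0.60).

In the calculation, at 47% of that stretch the path is not yet at its end: the energy there lies 57.4 kcal/mol above the minimum at the product end of the path. The calculation gives a reaction energy that comes to -43.4 kcal/mol in electronic energy between the minima at the two ends of the path at B3LYP-D3(BJ)/def2-SVP in the gas phase.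

Where does the transition state lie? The transition state lies at 60% of the stretch of the path in which the bonds change. The path has a single stage.

How far have the bonds changed at that transition state? The two forming and breaking bonds have made 57% of their change in bond order at the transition state, on average: by that measure (under 40% early, over 60% late) it is central; where it lies on the way, in per cent of the stretch, is another measure.

And how high is the climb you asked about? The path comes out with a barrier that comes to 14.8 kcal/mol in electronic energy above the minimum at the reactant end of the path at B3LYP-D3(BJ)/def2-SVP in the gas phase. Beside it stands a barrier that comes to 18.5 kcal/mol in electronic energy above the minimum at the reactant end of the path at ωB97M-V/def2-TZVP//B3LYP-D3(BJ)/def2-SVP in the gas phase.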